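Draw the ring and look at what hangs on it. The reactant `C[C@H:1]1[CH2:5][N:6](C)[C:9]1=O` is a four-membered lactam. C1 carries a methyl group and one hydrogen, and it is the one stereocentre as drawn. C5 is a plain methylene, N6 carries a second methyl group, and C9 is the carbonyl carbon. The carbonyl therefore sits next to both N6 and C1, so the nitrogen and the carbonyl make an amide inside the ring. The step ends at propene, `[CH2:5]=[CH:1]C`, and methyl isocyanate, `C[N:6]=[C:9]=O`. To get there, C1-C9 and C5-N6 break, C1-C5 rises to a double bond, and N6-C9 rises to a double bond.

The forecaster judged that the two breaking bonds would behave differently. The forecaster pictured the lone pair on N6 as already partly tied up with the carbonyl. The forecaster reasoned that electrons pushed out of C5-N6 onto N6 would be shared with the carbonyl oxygen. C5 would then run short of electrons and could lean on C1-C9. Splitting C1-C9 in either direction should put charge where it could not be carried well. So C5-N6 should stretch first, with C1-C9 trailing behind. The forecaster expected this imbalance to give a path in two stages through one transition state, with C5-N6 going in the first stage and C1-C9 breaking in the second. The transition state should lie about midway, with C5-N6 largely gone and C1-C9 largely intact. The forecaster argued that the ring opening would have to pass through a twisted geometry, and it guessed a figure for the barrier.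

Now the calculation, and two conventions for reading it. Unless something else is named, an energy here is an electronic energy at B3LYP-D3(BJ)/def2-SVP in the gas phase, and a barrier is counted from the minimum at the reactant end of the path. By bond order is meant the Wiberg bond order in the IAO basis, by charge the IAO charge.

Next comes the climb. The atoms to watch are C1, C5, N6 and C9, and the two lengths to keep an eye on are C1-C9 and C5-N6. 4% into the stretch of the path in which the bonds change, the electronic energy at B3LYP-D3(BJ)/def2-SVP in the gas phase stands at 29.6 kcal/mol above the minimum at the reactant end of the path; C1-C9 is 1.52 Å long (bond order 0.91), C5-N6 is 1.72 Å long (0.86).

From there the eye goes to the top of the climb. Where does it lie? The transition state comes at 59% of the stretch of the path in which the bonds change. And how high is it? The calculation arrives at a barrier in electronic energy above the minimum at the reactant end of the path at B3LYP-D3(BJ)/def2-SVP in the gas phase that comes to 58.1 kcal/mol. Beside it stands a barrier in electronic energy above the minimum at the reactant end of the path at ωB97M-V/def2-TZVP//B3LYP-D3(BJ)/def2-SVP in the gas phase that comes to 59.3 kcal/mol. The blind forecast of 58.0 kcal/mol for the barrier in electronic energy above the minimum at the reactant end of the path at B3LYP-D3(BJ)/def2-SVP in the gas phase lies 0.1 kcal/mol under the calculated value and counts as a hit. As for where the top sits in the reaction, the blind forecast that the transition state would be central holds: judged by how far the bond changes have come, the transition state is central.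

Which of the two ring bonds moves sooner? C5-N6 is half changed at 44% of the stretch of the path in which the bonds change, and C1-C9 is half changed at 64% of that stretch. C5-N6 is further along than C1-C9 at the transition state. The blind forecast that C5-N6 would change before C1-C9 along the path holds: along the path C5-N6 changes before C1-C9.

The same pair of bonds is worth one more look past the top, on the way toward propene and methyl isocyanate. 76% into the stretch of the path in which the bonds change, the electronic energy at B3LYP-D3(BJ)/def2-SVP in the gas phase stands at 52.5 kcal/mol above the minimum at the reactant end of the path; C1-C9 is 2.03 Å long (bond order 0.26), C5-N6 is 2.42 Å long (0.06).

That leaves the shape of the whole path, read from end to end. The blind forecast that the path would run in two stages does not hold: the path runs in one stage.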